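`Br[c:9]1o[cH:7][cH:1][cH:8]1.Fc1cccc([CH:6]=[O:2])c1`

Look at the two molecules before you think about anything else. In the five-membered ring, bromine sits on C9, right next to the ring oxygen, and C7, the other carbon beside that oxygen, carries a hydrogen. The aldehyde carbon C6 carries a hydrogen and a fluorophenyl ring, and it is double-bonded to O2. The reaction as drawn is `Br[c:9]1o[cH:7][cH:1][cH:8]1.Fc1cccc([CH:6]=[O:2])c1>>Fc1cccc([C@H:6]2[C@@:9]3(Br)O[C@H:7]([CH:1]=[CH:8]3)[O:2]2)c1`. The step drawn here, read from left to right, is a hetero-Diels-Alder reaction of a diene with a heterodienophile.

What has to change? Compare the two sides and you find that C9-C6 forms and C7-O2 forms, so two new bonds appear. C6-O2 drops to a single bond, and so do C9-C8 and C1-C7, while C8-C1 rises to a double bond. At the saddle point the reacting atoms form a ring of six atoms, and the shape is exo. That saddle point and the minima on both sides were optimised at B3LYP-D3(BJ)/def2-SVP, and each other level is a single point on those geometries.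

So what is open? How high is the barrier at each level, and how far does each stand from the geometry's own level? What does each level make of the reaction energy?

To put energies on this step, take the convention: the level is B3LYP-D3(BJ)/def2-SVP in the gas phase, the energies are given in electronic energy and a barrier is counted from the separated molecules, unless something else is named. For the geometry's own level, the calculation gives a barrier of 23.9 kcal/mol at B3LYP-D3(BJ)/def2-SVP in the gas phase, in electronic energy, above the separated molecules. Change only the basis set and you have a barrier of 27.3 kcal/mol at B3LYP-D3(BJ)/def2-TZVP//B3LYP-D3(BJ)/def2-SVP in the gas phase, in electronic energy, above the separated molecules. Now return to the first basis set and change the functional: that brings a barrier of 20.1 kcal/mol at PBE0-D3(BJ)/def2-SVP//B3LYP-D3(BJ)/def2-SVP in the gas phase, in electronic energy, above the separated molecules. A third functional on that basis set yields a barrier of 25.6 kcal/mol at ωB97X-D/def2-SVP//B3LYP-D3(BJ)/def2-SVP in the gas phase, in electronic energy, above the separated molecules. With the second basis set, this third functional stands at a barrier of 28.8 kcal/mol at ωB97X-D/def2-TZVP//B3LYP-D3(BJ)/def2-SVP in the gas phase, in electronic energy, above the separated molecules.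

Now turn to the far end of the path, the product against the reactants. The geometry's own level has a reaction energy of 7.3 kcal/mol at B3LYP-D3(BJ)/def2-SVP in the gas phase, in electronic energy, between the separate, relaxed molecules of the two sides. Its functional on the second basis set has a reaction energy of 11.2 kcal/mol at B3LYP-D3(BJ)/def2-TZVP//B3LYP-D3(BJ)/def2-SVP in the gas phase, in electronic energy, between the separate, relaxed molecules of the two sides. The second functional brings a reaction energy of -0.2 kcal/mol at PBE0-D3(BJ)/def2-SVP//B3LYP-D3(BJ)/def2-SVP in the gas phase, in electronic energy, between the separate, relaxed molecules of the two sides. The third functional has a reaction energy of 3.4 kcal/mol at ωB97X-D/def2-SVP//B3LYP-D3(BJ)/def2-SVP in the gas phase, in electronic energy, between the separate, relaxed molecules of the two sides on the first basis set. On the second basis set it has a reaction energy of 6.9 kcal/mol at ωB97X-D/def2-TZVP//B3LYP-D3(BJ)/def2-SVP in the gas phase, in electronic energy, between the separate, relaxed molecules of the two sides.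

Back to the barrier, then, and to the distance of each level from the geometry's own. What does the change of basis set alone do? Set against B3LYP-D3(BJ)/def2-SVP, B3LYP-D3(BJ)/def2-TZVP//B3LYP-D3(BJ)/def2-SVP raises the barrier, counted from the separated molecules, by 3.4 kcal/mol; both barriers are in electronic energy in the gas phase. And the second functional? Set against B3LYP-D3(BJ)/def2-SVP, PBE0-D3(BJ)/def2-SVP//B3LYP-D3(BJ)/def2-SVP lowers the barrier, counted from the separated molecules, by 3.8 kcal/mol; both barriers are in electronic energy in the gas phase. What about the third functional on the first basis set? Set against B3LYP-D3(BJ)/def2-SVP, ωB97X-D/def2-SVP//B3LYP-D3(BJ)/def2-SVP raises the barrier, counted from the separated molecules, by 1.7 kcal/mol; both barriers are in electronic energy in the gas phase. Last, you take that functional on the second basis set: set against B3LYP-D3(BJ)/def2-SVP, ωB97X-D/def2-TZVP//B3LYP-D3(BJ)/def2-SVP raises the barrier, counted from the separated molecules, by 4.9 kcal/mol; both barriers are in electronic energy in the gas phase.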